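The bonds to be made and broken can be read off the reaction as drawn: `C[Si](C)(C)C/[N:7]=[CH:1]/[N:5](C)[C:3](C)=O>>C[Si](C)(C)C[N:7]([C:3](C)=O)/[CH:1]=[N:5]/C`. C3-N7 forms. C3-N5 breaks. Both of these bonds meet at C3, and no other bond is made or lost outright.

Which group is it that changes its nitrogen? C3 is the carbonyl carbon of an acetyl group: it bears a methyl group and a doubly bonded oxygen on both sides of the arrow. In the reactant its third neighbour is N5, and in the product its third neighbour is N7. The acetyl group therefore passes whole from one nitrogen to the other.

What links the two nitrogens? Both are bonded to C1, the carbon that bears a single hydrogen, so one carbon stands between them. The chain from N5 through C1 to N7 is present in both structures, and C3 is bonded to one end of it in the reactant and to the other end in the product.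

What becomes of that chain? In the reactant N7 holds the double bond to C1 and N5 holds a single bond to C1; the product has these the other way round. C1-N7 drops to a single bond. N5-C1 rises to a double bond. C1 keeps its hydrogen and both its nitrogens.

Which atoms stay out of the change? N5 keeps its methyl group, and N7 keeps its trimethylsilylmethyl group, whose methylene carbon is bonded to silicon. The silicon atom bears three methyl groups on both sides of the arrow, and none of its bonds changes. Counting neighbours settles the account: N5 goes from three neighbours to two, N7 goes from two to three, and the two structures are isomers.

How high is the barrier to this passage of the acetyl group?

Each number in a solvent rests on single points at the gas-phase geometries, in electronic energy at B3LYP-D3(BJ)/def2-SVP, and is set against the gas phase; the barrier is counted from the minimum at the reactant end of the path; up to 0.5 kcal/mol counts as about the same. In the calculation, the passage of C3 across C1 carries a barrier of 28.8 kcal/mol in the gas phase.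

For acetonitrile, the conductor-like model raises the barrier by 0.3 kcal/mol; SMD lowers it by 0.4 kcal/mol: both count as about the same as in the gas phase. For toluene, the conductor-like model raises the barrier by 0.2 kcal/mol; SMD lowers it by 0.9 kcal/mol: the first counts as about the same as in the gas phase. Between the two solvents in the conductor-like model the barrier differs by 0.1 kcal/mol, which counts as about the same.

Charges are IAO charges. The labelled atoms are the carbonyl carbon C3, the hydrogen-bearing carbon C1 and the two nitrogens N5 and N7; at them C3-N7 forms, C3-N5 breaks, C1-N7 drops to a single bond and N5-C1 rises to a double bond.

The labelled atoms bear about as much charge, whatever its sign, at the transition state as at the reactant end of the path. In every 100 steps computed alike whose labelled atoms bear about as much charge, signs aside, at the transition state, acetonitrile in the conductor-like model lowers the barrier in 46, raises it in 18 and leaves it about the same in 36: this step belongs to the 36 with about the same barrier; in SMD acetonitrile leaves this step's barrier about the same.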